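I read the drawing first: `COc1cccc([C:8]2=[CH:9][CH2:6][C:1](=[O:4])[C@H:7]2C)c1>>COc1cccc(/[C:8]([CH:9]=[CH2:6])=[CH:7]\C)c1.[C-:1]#[O+:4]`. C1 carries O4 as a carbonyl. On one side of C1 sits C7, which bears a methyl group. On the other side sits C6, a plain methylene. C7 is joined to C8, and C8 carries the methoxyphenyl group. C8 is double-bonded to C9, and C9 closes the ring back to C6. The ring has five atoms. I commit to the bonds now. C6-C1 breaks and C7-C1 breaks. C1 leaves with O4 as carbon monoxide, and C1-O4 rises to a triple bond. C6-C9 rises to a double bond. C8-C7 rises to a double bond. C9-C8 drops to a single bond.

As drawn, from left to right, this step is a cheletropic loss of carbon monoxide from a cyclic ketone to a diene.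

Before any number, I set down what one would expect from these structures. The forecaster reasoned that both bonds to C1 would go in one event through a single transition state. It reasoned that the barrier would come from two bonds being largely broken before the new double bonds and carbon monoxide were in place. The forecaster expected the aryl group on C8 and the methyl group on C7 to ease that barrier. It reasoned that C7 would carry radical or partial charge better than C6 because of its methyl group and the aryl-bearing C8 next to it, but it was probably mistaken about the aryl group, which would conjugate with a radical or charge at C6, not at C7. The forecaster expected C7-C1 to lengthen first, and C6-C1 should lag behind. The forecaster expected the transition state to sit midway between reactant and product because both bonds should be stretched and the new double bonds should be only partly formed.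

Now I walk the path. Unless something else is named, an energy here is an electronic energy at B3LYP-D3(BJ)/def2-SVP in the gas phase, and a barrier is counted from the minimum at the reactant end of the path. By bond order is meant the Wiberg bond order in the IAO basis, by charge the IAO charge.

I begin with its shape. The blind forecast that the path would run in one stage holds: the path runs in one stage.

Where does the transition state lie? The transition state comes at 51% of the stretch of the path in which the bonds change. The blind forecast that the transition state would be central holds: judged by how far the bond changes have come, the transition state is central.

I look at C6-C1 and C7-C1 at that spot. 51% into the stretch of the path in which the bonds change, the electronic energy at B3LYP-D3(BJ)/def2-SVP in the gas phase stands at 53.6 kcal/mol above the minimum at the reactant end of the path; C6-C1 is 2.13 Å long (bond order 0.40), C7-C1 is 2.10 Å long (0.41).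

The climb to that point comes out as a barrier in electronic energy above the minimum at the reactant end of the path at B3LYP-D3(BJ)/def2-SVP in the gas phase that comes to 53.6 kcal/mol. Right beside it stands a barrier in electronic energy above the minimum at the reactant end of the path at ωB97M-V/def2-TZVP//B3LYP-D3(BJ)/def2-SVP in the gas phase that comes to 55.7 kcal/mol. As for the height, the blind forecast of 44.0 kcal/mol for the barrier in electronic energy above the minimum at the reactant end of the path at B3LYP-D3(BJ)/def2-SVP in the gas phase came out 9.6 kcal/mol too low.

Which goes first, C6-C1 or C7-C1? The blind forecast that C7-C1 would change before C6-C1 along the path does not hold: along the path C6-C1 and C7-C1 change together. At the transition state, C6-C1 and C7-C1 are about equally far along.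

I check C6-C1 and C7-C1 once more, further down the path. 98% into the stretch of the path in which the bonds change, the electronic energy at B3LYP-D3(BJ)/def2-SVP in the gas phase stands at 38.5 kcal/mol above the minimum at the reactant end of the path; C6-C1 is 2.71 Å long (bond order 0.05), C7-C1 is 2.59 Å long (0.07).

The point at 98% of that stretch is not the path's end: its energy stands 9.2 kcal/mol above the minimum at the product end of the path. The calculation gives a reaction energy in electronic energy between the minima at the two ends of the path at B3LYP-D3(BJ)/def2-SVP in the gas phase that comes to 29.3 kcal/mol.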